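`CCS/[CH:8]=[CH:4]/[CH:3]=[CH2:1].C[N:9]=[O:5]`

Look at the two structures with me, and begin where the forecaster began. On seeing a four-carbon diene and a nitrogen-oxygen double bond, the forecaster thought of a ring closure in which two new sigma bonds would appear in a single event. The forecaster reasoned that the ethylthio group on C8 should push electron density through the carbon chain toward C1. It reasoned that the nitrogen would be the more electrophilic end of the double bond. The contact of C1 with N9 was therefore expected to develop sooner, and the contact of C8 with O5 was expected to remain the longer one at the saddle point.

What about the height of the climb? The forecaster argued that the electronic part should stay small, and it reasoned that bringing two molecules together would add an entropic penalty on top. And the place of the saddle point on the path? The forecaster judged that a strongly exothermic ring closure with forming bonds still long should have an early transition state.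

Now let us fix the names before any number arrives. In what comes next, partner A is `[CH2:1]=[CH:3]/[CH:4]=[CH:8]/SCC`, which bears C1, C3, C4 and C8, and partner B is `C[N:9]=[O:5]`, which bears O5 and N9. Read the drawn structures: C1-N9 forms and C8-O5 forms, and the product is a six-membered ring that holds one nitrogen and one oxygen next to each other. C3-C4 rises to a double bond, while C1-C3 drops to a single bond and C4-C8 drops to a single bond. N9-O5 drops to a single bond as well. The reacting atoms at the saddle point form a ring of six atoms, and the arrangement is exo.

How close have the atoms come at the top of the path? Take the carbon-nitrogen contact to begin with. The optimised structure has C1-N9 measuring 1.94 Å at the transition state. The forecast of 2.05 Å for C1-N9 is 0.11 Å longer than the calculated value and counts as a hit. Then you turn to the sulfur-bearing carbon and its oxygen neighbour, where the geometry shows C8-O5 measuring 2.33 Å. On that second distance, the forecast of 2.45 Å for C8-O5 is 0.12 Å longer than the calculated value and counts as a hit.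

Lengths are one way to look at a bond; you can also ask how much bonding is there. A word on terms: by bond order is meant the Wiberg bond order in the IAO basis, by charge the IAO charge, at B3LYP-D3(BJ)/def2-SVP. In the calculation, C1-N9 has covered 49% of the way to its product bond order at the transition state, and C8-O5 has covered 23% of the way to its product bond order. Put on one scale, the two forming bonds have made 36% of their change in bond order on average. Where does that place the saddle point on the path? The blind forecast that the transition state would be early holds: the transition state is early.

You may also ask whether electrons move between the two molecules on the way up. The computed charges say that partner A has given up 0.19 e of charge at the transition state.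

That leaves the energy. Here is the convention you need: energies are given in free energy (harmonic, 1 M) at ωB97M-V/def2-TZVP//B3LYP-D3(BJ)/def2-SVP in the gas phase, unless something else is named, and a barrier is counted from the separated molecules. How high is the climb? For this exo path the calculation finds a 33.3 kcal/mol barrier in free energy (harmonic, 1 M) above the separated molecules at ωB97M-V/def2-TZVP//B3LYP-D3(BJ)/def2-SVP in the gas phase. As to the height, the blind forecast of 21.0 kcal/mol for the barrier in free energy (harmonic, 1 M) above the separated molecules at ωB97M-V/def2-TZVP//B3LYP-D3(BJ)/def2-SVP in the gas phase lies 12.3 kcal/mol under the calculated value.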